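What happens to the bonds in this reaction: `O=C(O)/[CH:4]=[CH:6]/C1CCc2n(C)c(C)cc2C=1SCC.C1[CH:8]=[CH:3][CH:1]=[CH:2]1.C(F)(c1cc(NC(=S)NC2CCCCC2)cc(c1)C(F)(F)F)(F)F>>Cn1c2c(cc1C)C(SCC)=C([C@@H:6]1[C@@H:8]3C[C@H:2]([C@H:4]1C(O)=O)[CH:1]=[CH:3]3)CC2.c1(C(F)(F)F)cc(NC(NC2CCCCC2)=S)cc(C(F)(F)F)c1`?

Let us read it off the drawing together. The bonds C6-C8 and C4-C2 have to form; neither exists on the left of the arrow. Nothing comes apart outright, but the bonds around them change character. C6-C4 drops to a single bond, and in the cyclopentadiene C8-C3 and C1-C2 each drop to a single bond, while C3-C1, drawn single on the left, becomes double. In kind, the step is a Diels-Alder reaction of an unsaturated carbonyl compound with a thiourea beside it.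

Now look at what sits on those atoms. C4 carries the carboxylic acid group. C6 carries a ring carbon that is double-bonded to the carbon bearing the ethylthio group, and that ring is fused to a pyrrole ring. On the other partner, C8 and C2 are both joined to the ring's methylene carbon, and in the product that carbon bridges them. The aryl cyclohexyl thiourea appears unchanged on both sides of the arrow, with no drawn bond to it forming or breaking. Both energies and geometries were obtained with OrbMol v2, a neural network potential. The potential imitates ωB97M-V with def2-TZVPD. Energies and geometries both include a correction from a small network trained on related steps at the potential's target DFT level.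

C4 and C6 carry different groups, and that leaves a question open: do the two new bonds differ at the transition state, and which is the shorter there? C4-C2 at the saddle point, 2.31 Å, is longer than C6-C8, 2.08 Å. In the product the lengths are C6-C8 at 1.58 Å at the path's end and C4-C2 at 1.58 Å in the path's last minimum.

What about the electrons in these bonds? The Wiberg bond orders come from GFN2-xTB. The two forming bonds show a C6-C8 bond order of 0.38 in the transition structure and a C4-C2 bond order of 0.25. The alkene bond of the substrate shows a C6-C4 bond order of 1.35. In the cyclopentadiene, the two bonds drawn double show a C8-C3 bond order of 1.42 and a C1-C2 bond order of 1.48. The bond between them, drawn single, shows a C3-C1 bond order of 1.41.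

Now the energy: how high does the barrier lie? Barriers are counted from the path's first minimum, as gas-phase electronic energy; at the reactant end the molecules lie together as a single complex. The calculation shows a 22.7 kcal/mol barrier. And where does the step finish? The step comes with a -13.8 kcal/mol reaction energy, from the first minimum to the last, with the products still together as one complex. Just one starting conformer and arrangement of the partners was followed. A hydrogen bond that is not drawn joins a hydrogen on nitrogen of the aryl cyclohexyl thiourea to a carbonyl oxygen at all three points. The carbonyl group on the alkene lies under the diene (endo), and the other approach is not told here.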